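`C[c:1]1[cH:9][cH:4]c(=O)o[cH:5]1.c1coc([C:7]#[CH:8])c1>>C[C:1]1=[CH:9][C@H:4]2C(=O)O[C@@H:5]1[CH:8]=[C:7]2c1ccco1`

`C[c:1]1[cH:9][cH:4]c(=O)o[cH:5]1.FC(F)(F)[C:7]#[CH:8]>>C[C:1]1=[CH:9][C@@H:4]2C(=O)O[C@H:5]1[CH:8]=[C:7]2C(F)(F)F`

Taken from left to right as drawn, the one reaction is a Diels-Alder reaction of a 2-pyrone with an alkyne and so is the other.

The two drawings differ in one group, the one on C7 of the alkyne: the 2-furyl member has a furan ring bound there through its carbon next to the ring oxygen, and the trifluoromethyl member has a carbon bearing three fluorines. On the left-hand side of each reaction stand two molecules. One is the pyrone, whose ring runs from C1 through C9, C4, the carbonyl carbon, the ring oxygen and C5 back to C1, with a methyl group on C1. The other is the terminal alkyne, with the triple bond C7-C8 and a hydrogen on C8. On the right-hand side stands one bicyclic molecule. It has two bonds that the left-hand side lacks: C4-C7 forms and C5-C8 forms. No link between two atoms is gone. Drawn with alternating bonds, the pyrone ring has double bonds at C4-C9 and C1-C5; each of these drops to a single bond, and C9-C1 rises to a double bond. The triple bond C7-C8 is a double bond on the right-hand side. The changed group sits directly on C7 on both sides: on an alkyne carbon on the left-hand side, and on a carbon of the double bond C7-C8 on the right-hand side, where C7 is also bonded to C4. The group therefore stands on an atom whose bonds change.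

A difference of 1.0 kcal/mol or less is too close to call; above that, the lower reaction energy is the more negative or less positive one; the level B3LYP-D3(BJ)/def2-SVP and electronic energy are common to the four reaction energies; the four numbers rest on the structures optimised in the gas phase; right-hand side less left-hand side, taken between the separate, relaxed molecules of the two sides: that is either member's reaction energy.

The 2-furyl member has a reaction energy of -42.1 kcal/mol in the gas phase, the trifluoromethyl member one of -45.9 kcal/mol; the difference comes to 3.8 kcal/mol, and the lower value belongs to the trifluoromethyl member.

In a conductor-like polarizable continuum model of acetonitrile, -40.2 kcal/mol is computed as the reaction energy of the 2-furyl member, -44.6 kcal/mol as that of the trifluoromethyl member: a difference of 4.4 kcal/mol, and the trifluoromethyl member lies lower.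

On paper, the trifluoromethyl member's reaction forwards and the 2-furyl member's backwards add up to an exchange, whose energy is the trifluoromethyl member's reaction energy less the 2-furyl member's.

The 2-furyl member's reaction energy shifts by +1.9 kcal/mol between the gas phase and the conductor-like model of acetonitrile; the trifluoromethyl member's shifts by +1.3 kcal/mol; the difference reads -3.8 kcal/mol in the gas phase and -4.4 kcal/mol in the conductor-like model of acetonitrile and so changes by 0.6 kcal/mol.

For 533 pairs from 315 reactions of the class, a pair's difference changes by a median of 0.5 kcal/mol, against 2.0 kcal/mol for a reaction energy alone, both as sizes; in eight pairs out of ten the change is 0.9 kcal/mol or less; a lower member can be named in the gas phase in 414 pairs: in the conductor-like model of acetonitrile the same member is lower in 383, the other in none, and the call is too close in 31; this pair is part of that count.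

If the pair is a new one of this class, no correction is applied: the difference in the gas phase is taken over in the conductor-like model of acetonitrile, and eight times out of ten that misses by 0.9 kcal/mol or less; the ranking is kept in 383 of 414 ranked pairs; single reaction energies are shifted at least twice as much, 2.0 kcal/mol against 0.5 kcal/mol in the median; agreement between the two settings is counted; the accuracy of the continuum model is a separate matter.

In this pair the difference changes by 0.6 kcal/mol, within the rule's 0.9 kcal/mol; and the trifluoromethyl member keeps the lower reaction energy from the gas phase to the conductor-like model of acetonitrile.

How often such an estimate holds was counted on some computed cases of the class; for further cases it may hold less often.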